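The reactant `CO[C:6]1=[C:4](OC)[C@@H:9](Oc2ccccc2)[C:8]1=O` is built on a ring of four carbon atoms. Going round the ring, C6 is bonded to C4, C4 to C9, C9 to C8, and C8 back to C6. C6 and C4 share the ring's double bond, and each of them carries a methoxy group. C8 carries the carbonyl oxygen and stands between C6 and C9. C9 is the one saturated ring atom; it carries a hydrogen and a phenoxy group and is a stereocentre as drawn. The carbonyl carbon and the carbon with the phenoxy group are therefore direct neighbours. The step as drawn is `CO[C:6]1=[C:4](OC)[C@@H:9](Oc2ccccc2)[C:8]1=O>>CO[C:6](/[C:4](OC)=[CH:9]\Oc1ccccc1)=[C:8]=O`. The step drawn here, read from left to right, is an electrocyclic ring opening of a cyclobutenone to a vinylketene.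

Setting the two sides of the drawing against each other, C8-C9 breaks and the ring is lost. The ring carbons now form an open chain. C6-C4 drops to a single bond. C4-C9 rises to a double bond, which has the methoxy group on C4 at one end and the phenoxy group on C9 at the other. C8-C6 rises to a double bond, so C8 ends up doubly bonded to both C6 and its oxygen. C9 keeps its hydrogen and its phenoxy group, but as a doubly bonded carbon it is a stereocentre no longer. The drawings leave open what the energy does along the way and how C8-C9 comes apart.

Barriers are counted from the minimum at the reactant end of the path; unless something else is named they are given in electronic energy, in the gas phase, at B3LYP-D3(BJ)/def2-SVP. Charges are IAO charges and bond orders are Wiberg bond orders in the IAO basis. The atoms to look at are C8 and C9. 3% into the stretch of the path in which the bonds change, the electronic energy at B3LYP-D3(BJ)/def2-SVP in the gas phase stands at 16.2 kcal/mol above the minimum at the reactant end of the path; C8-C9 is 1.67 Å long (bond order 0.82). Where on the path is C8-C9 half changed? C8-C9 is half changed at 43% of the stretch of the path in which the bonds change. Where does the transition state lie? The transition state lies at 55% of that stretch. How high does it stand? The calculation gives a barrier in electronic energy above the minimum at the reactant end of the path at B3LYP-D3(BJ)/def2-SVP in the gas phase that comes to 35.4 kcal/mol. Beside it stands a barrier in electronic energy above the minimum at the reactant end of the path at ωB97M-V/def2-TZVP//B3LYP-D3(BJ)/def2-SVP in the gas phase that comes to 40.6 kcal/mol. How far has the bond change come at this transition state? Judged by how far the bond change has come at the transition state, 66% (under 40% early, over 60% late), the transition state is late; the per cent of the stretch says where it lies on the way, which is another measure. The path has a single stage. Then C8 and C9 are the atoms to look at again. 77% into the stretch of the path in which the bonds change, the electronic energy at B3LYP-D3(BJ)/def2-SVP in the gas phase stands at 32.1 kcal/mol above the minimum at the reactant end of the path; C8-C9 is 2.50 Å long (bond order 0.16). The point at 77% of that stretch is not the path's end: its energy stands 13.5 kcal/mol above the minimum at the product end of the path. The step has a reaction energy of 18.6 kcal/mol in electronic energy between the minima at the two ends of the path at B3LYP-D3(BJ)/def2-SVP in the gas phase.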